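`CC(=O)c1ccc([C@@H:5]2[CH2:8][C:7](=O)[O:6]2)cc1`

C8-C5 breaks, O6-C7 breaks, C8-C7 rises to a double bond and C5-O6 rises to a double bond. No new bond appears between atoms that were unbonded. The ring of each reactant holds four atoms. It consists of C5, O6, C7 and C8, and C7 also carries a carbonyl oxygen. The ring opens into two molecules: C5 stays joined to O6, and C7 stays joined to C8. This happens in two reactions, `CC(=O)c1ccc([C@@H:5]2[CH2:8][C:7](=O)[O:6]2)cc1>>CC(=O)c1ccc([CH:5]=[O:6])cc1.O=[C:7]=[CH2:8]` for the 4-acetylphenyl member and `CCC[C@H:5]1[CH2:8][C:7](=O)[O:6]1>>CCC[CH:5]=[O:6].O=[C:7]=[CH2:8]` for the propyl member. The two differ in one group, and that group stands on C5, an atom of the reacting ring that gives up C8-C5. The 4-acetylphenyl group is a six-membered carbon ring with an acetyl group at the ring position opposite its point of attachment. The propyl group is an open chain of three carbons.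

What does this exchange on C5 do to the barrier? What happens at the transition state to C8-C5, the breaking bond on that very carbon? What happens to O6-C7, one atom further off? How evenly do the bonds change, and where does the step end?

For the energies that come next, unless something else is named, an energy here is an electronic energy at ωB97M-V/def2-TZVP on geometries from B3LYP-D3(BJ)/def2-SVP in the gas phase, and a barrier is counted from the reactant at its lowest located minimum. Going from the propyl member to the 4-acetylphenyl member lowers the barrier in electronic energy above the reactant at its lowest located minimum at ωB97M-V/def2-TZVP//B3LYP-D3(BJ)/def2-SVP in the gas phase by 1.6 kcal/mol, from 57.8 kcal/mol to 56.2 kcal/mol.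

Now the two transition states. Bond orders are Wiberg bond orders in the IAO basis, at B3LYP-D3(BJ)/def2-SVP. C8-C5 is attached directly to the carbon that bears the varied group, and the shares of change in the breaking bonds are the measure here. The two members are about the same in the mean share of their change in bond order that the two breaking bonds have made and the share of its change in bond order that C8-C5 has made, all at the transition state. O6-C7 stands one atom away from that carbon, with O6 as the link between C5 and C7. How far has O6-C7 come at each saddle point? The share of its change in bond order that O6-C7 has made at the transition state of the 4-acetylphenyl member, 48%, is smaller than that at the transition state of the propyl member, 57%. How evenly do the bonds change in each member? The synchronicity at the transition state of the 4-acetylphenyl member, 0.82, is smaller than that at the transition state of the propyl member, 0.93.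

Each step ends in two separate molecules, and the energy of that end point is the next quantity. The reaction energy in electronic energy between the separate, relaxed molecules of the two sides at ωB97M-V/def2-TZVP//B3LYP-D3(BJ)/def2-SVP in the gas phase for the 4-acetylphenyl member, 28.7 kcal/mol, is lower than that for the propyl member, 31.5 kcal/mol. A second view of the barriers comes from the geometry calculation itself: the barrier in electronic energy above the reactant at its lowest located minimum at B3LYP-D3(BJ)/def2-SVP in the gas phase for the 4-acetylphenyl member, 49.3 kcal/mol, is lower than that for the propyl member, 54.1 kcal/mol.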